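Look at the drawings before you touch any energy. Here is the first reaction, `N#Cc1cccc([N:5]=[N+:3]=[N-:6])c1.N#C[C:4]#[C:2]C#N>>N#Cc1cccc(-[n:5]2[n:3][n:6][c:2](C#N)[c:4]2C#N)c1`, and here is the second, `C[Si](C)(C)[N:5]=[N+:3]=[N-:6].N#C[C:4]#[C:2]C#N>>C[Si](C)(C)[n:5]1[n:3][n:6][c:2](C#N)[c:4]1C#N`. What do you see on the alkyne? Both of its carbons, C4 and C2, carry a cyano group in each reaction. What sits on the azide? Its inner atom N3 has no substituent, and neither has its end atom N6. All the difference lies on N5, which holds a 3-cyanophenyl ring in one member and a trimethylsilyl group in the other. That is one group, placed directly on an atom that takes on a new bond. Two bonds form, N5-C4 and N6-C2. Keep both in view.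

What could you say from the structures alone? The forecaster reasoned that the azide would give electrons from an occupied orbital into the empty orbital of the alkyne. It argued that a substituent raising that occupied orbital should bring the barrier down. The forecaster thought that the cyano-bearing ring would pull density out of the azide. The forecaster argued that silicon would push density onto the azide and lift the orbital. It concluded that the trimethylsilyl member would have the lower barrier, and it guessed a size for the gap.

Energies are given in electronic energy at ωB97M-V/def2-TZVP//B3LYP-D3(BJ)/def2-SVP in the gas phase and a barrier is counted from the separated molecules, unless something else is named. For the order of the two members, the blind forecast that the trimethylsilyl member would have the lower barrier holds: the barrier in electronic energy above the separated molecules at ωB97M-V/def2-TZVP//B3LYP-D3(BJ)/def2-SVP in the gas phase for the trimethylsilyl member, 15.1 kcal/mol, is lower than that for the 3-cyanophenyl member, 17.6 kcal/mol. The blind forecast of 4.0 kcal/mol for the gap by which the trimethylsilyl member would lie below the other, both barriers taken in electronic energy above the separated molecules at ωB97M-V/def2-TZVP//B3LYP-D3(BJ)/def2-SVP in the gas phase, came out 1.5 kcal/mol too large, which counts as a hit.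

In the calculation, the barrier in electronic energy above the separated molecules at ωB97M-V/def2-TZVP//B3LYP-D3(BJ)/def2-SVP in the gas phase of the 3-cyanophenyl member lies 2.5 kcal/mol above that of the trimethylsilyl member. The method behind the geometries gives its own pair of barriers: the barrier in electronic energy above the separated molecules at B3LYP-D3(BJ)/def2-SVP in the gas phase for the 3-cyanophenyl member, 13.8 kcal/mol, is higher than that for the trimethylsilyl member, 11.0 kcal/mol.

Now go to the transition states, one member beside the other. The charges are IAO charges and the bond orders are of Wiberg's kind, in the IAO basis, at B3LYP-D3(BJ)/def2-SVP. Where on the path do they stand? The transition state is early in both members.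

Begin at N5, the atom that carries the changed group. In the computed structures, the charge on N5 at the transition state of the trimethylsilyl member, -0.38 e, is more negative than that at the transition state of the 3-cyanophenyl member, -0.15 e. Then go to the other terminal nitrogen, N6, the partner of C2. The charge on N6 at the transition state of the 3-cyanophenyl member, -0.09 e, is more positive than that at the transition state of the trimethylsilyl member, -0.15 e.

How evenly do the two new bonds come in? At the transition state of the 3-cyanophenyl member, N5-C4 and N6-C2 are about equally far along. Put a figure on that evenness for each member: the synchronicity at the transition state of the 3-cyanophenyl member, 0.98, is larger than that at the transition state of the trimethylsilyl member, 0.87. Now the alkyne carbons and the progress of the bonds: the two members are about the same in the mean share of their change in bond order that the two forming bonds have made, the charge on C4 and the charge on C2, all at the transition state.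

Where does the step end, once the ring has closed? The optimised structures say that the reaction energy in electronic energy between the separate, relaxed molecules of the two sides at ωB97M-V/def2-TZVP//B3LYP-D3(BJ)/def2-SVP in the gas phase for the 3-cyanophenyl member, -69.0 kcal/mol, is higher than that for the trimethylsilyl member, -70.5 kcal/mol.

Does the charge on N6 at the transition state go along with the barrier in this pair?

In this pair the lower barrier in electronic energy above the separated molecules at ωB97M-V/def2-TZVP//B3LYP-D3(BJ)/def2-SVP in the gas phase goes with the more negative charge on N6 at the transition state.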